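Which bonds have to be made and broken in `CC(C)(C)[C:3]1=[C:9](Cl)[CH2:6][N:4]=[N:8][CH2:1]1>>CC(C)(C)[C:3]([C:9](Cl)=[CH2:6])=[CH2:1].[N:4]#[N:8]`? Two bonds break: C6-N4 and C1-N8. No pair of atoms that is unbonded in the drawn reactant is bonded in the products, so every bond that is made grows out of a bond already there.

Which bonds are those? C6-C9 rises to a double bond. C3-C1 rises to a double bond. N8-N4 rises to a triple bond. C9-C3 drops to a single bond.

What does the starting ring look like? The reactant `CC(C)(C)[C:3]1=[C:9](Cl)[CH2:6][N:4]=[N:8][CH2:1]1` is a six-membered ring as drawn. Going around it, the atoms are C3, C9, C6, N4, N8 and C1, and C1 is joined to C3 to close the ring. The two nitrogen atoms are neighbours, joined by a double bond, and each is tied to a methylene carbon: N4 to C6, N8 to C1. The one carbon-carbon double bond of the ring is C9-C3.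

Where do the substituents stand? C3 bears the tert-butyl group and C9 bears the chlorine. Neither group has a bond on the list of changes, and no hydrogen changes its atom. The two substituents differ, so C6-N4 and C1-N8 are two different bonds.

What comes out of the ring? The two broken bonds are the only links between the nitrogen pair and the carbon atoms, so N4 and N8 leave as `N#N`. The four carbon atoms of the ring stay joined as the open chain C6, C9, C3, C1, which is the diene `[CH2:6]=[C:9](Cl)[C:3](=[CH2:1])C(C)(C)C`. The methylene carbons C6 and C1 are now its two ends.

All six bond changes belong to one reaction step, with one saddle point between the ring and the two products. How high is that saddle point?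

No structure was relaxed in a solvent: each number there rests on single points at the gas-phase geometries and is set against the gas phase; energies are electronic, at B3LYP-D3(BJ)/def2-SVP, the barrier counted from the minimum at the reactant end of the path; 0.5 kcal/mol or less counts as about the same.

The calculation finds a barrier of 11.5 kcal/mol in the gas phase.

In acetonitrile the conductor-like model raises the barrier by 1.9 kcal/mol and SMD raises it by 2.8 kcal/mol.

In toluene the conductor-like model raises the barrier by 1.1 kcal/mol and SMD raises it by 1.7 kcal/mol.

In the conductor-like model the barrier comes out 0.8 kcal/mol higher in acetonitrile than in toluene.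

Charges are IAO charges.

The labelled atoms are C1, C3, C6, C9, N4 and N8 as drawn, and the bonds that change at them are C6-N4, C1-N8, C6-C9, C3-C1, N8-N4 and C9-C3.

The labelled atoms bear about as much charge, whatever its sign, at the transition state as at the reactant end of the path: within 0.10 e.

Of every 100 of the 8,461 steps computed alike whose labelled atoms bear about as much charge, signs aside, at the transition state, within 0.10 e, acetonitrile in the conductor-like model lowers the barrier in 54, leaves it about the same in 33 and raises it in 13: this step is one of the 13 with the higher barrier; in SMD acetonitrile raises this step's barrier.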